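`O=[C:8]=[CH:3]F.Clc1ccccc1[CH:7]=[O:9]>>O=[C:8]1[C@H:3](F)[C@H:7](c2ccccc2Cl)[O:9]1`

`C[CH:3]=[C:8]=O.Clc1ccccc1[CH:7]=[O:9]>>C[C@@H:3]1[C:8](=O)[O:9][C@@H:7]1c1ccccc1Cl`

The pair shown is made of two reactions of a single class: from left to right as drawn, a [2+2] cycloaddition of a ketene with a carbonyl compound to a beta-lactone each time.

Same in the fluoro member and the methyl member: the aldehyde partner, a benzene ring with the formyl carbon C7 and its oxygen O9 on one ring carbon and a chlorine on the neighbouring ring carbon. Also the same: the ketene skeleton, with C3 doubly bonded to C8 and C8 doubly bonded to its own oxygen. Each left-hand side holds two separate molecules, a ketene and that aldehyde. Each right-hand side holds one molecule, a four-membered ring of three carbons and one oxygen, with a carbonyl group on the ring carbon next to that oxygen. Going round the ring as drawn: C3, C8, O9, C7. Right-hand side versus left-hand side: C3-C7 forms and C8-O9 forms. No pair of bonded atoms comes apart. C3-C8 drops to a single bond, and C7-O9 drops to a single bond. The one group changed: fluorine in the fluoro member, a methyl group in the methyl member. On the left-hand side it stands directly on C3, an atom whose bonds change. On the right-hand side it stands on C3 again, now a ring carbon bonded to C7 and C8.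

One definition serves both members: right-hand side less left-hand side, taken between the separate, relaxed molecules of the two sides; structures are not part of the comparison: reactants and products are those of B3LYP-D3(BJ)/def2-SVP, and so are the harmonic frequencies; which member has the lower, that is the more negative, reaction energy is said only for differences above 1.0 kcal/mol; neither the level nor the medium changes: each number is a reaction energy at B3LYP-D3(BJ)/def2-SVP in the gas phase; the conditions behind a free energy are an ideal gas at 1 atm for each molecule, and 298.15 K; where two molecules become one, the free motion of two is traded for vibration in one, and the entropy so lost puts the reaction energy in free energy above the electronic one.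

In electronic energy the fluoro member shows a reaction energy of -42.2 kcal/mol, the methyl member one of -33.2 kcal/mol: a difference of 9.0 kcal/mol, and the fluoro member lies lower.

For the reaction energy in free energy the calculation returns -24.6 kcal/mol for the fluoro member and -15.1 kcal/mol for the methyl member; the two differ by 9.5 kcal/mol, with the fluoro member the lower.

Run the methyl member's reaction forwards and the fluoro member's backwards, on paper: the energy of that exchange is the methyl member's reaction energy less the fluoro member's.

From electronic energy to free energy, +17.6 kcal/mol is the shift of the fluoro member's reaction energy and +18.1 kcal/mol that of the methyl member's; the difference between the two changes by 0.5 kcal/mol, from +9.0 kcal/mol to +9.5 kcal/mol.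

Within the class (461 counted pairs from 357 reactions), the median shift of a reaction energy is 18.1 kcal/mol in size, the median change of a difference 0.3 kcal/mol; eight in ten differences change by 0.7 kcal/mol or less; 393 pairs can be ranked in electronic energy, and in free energy the ranking is unchanged in 378, reversed in none and lost, as too close, in 15; this pair is part of that count.

If the pair is a new one of this class, take the difference as it stands in electronic energy and use that value in free energy: eight pairs out of ten stay within 0.7 kcal/mol; of the 393 ranked pairs the ranking survives in 378; for a single reaction energy the median shift is 18.1 kcal/mol, two times the difference's 0.3 kcal/mol or more; the 0.7 kcal/mol reflects how the differences scatter, not how accurate the harmonic treatment is.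

The rule, applied to this pair, misses by 0.5 kcal/mol, within the 0.7 kcal/mol allowed; in electronic energy as in free energy, the lower reaction energy belongs to the fluoro member.

How often such an estimate holds was counted on some computed cases of the class; for further cases it may hold less often.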